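Which bonds have to be made and broken, and between which atoms, in `F[C+]([CH:9]=[CH2:6])[C:2](Cl)=[CH2:5]>>FC1=[C:2](Cl)[CH2:5][CH2:6][CH+:9]1`? As drawn, from left to right, this step is a 4 pi electrocyclic ring closure of a pentadienyl cation.

Start on the left. The reactant is an open chain of five carbons with a formal positive charge on its central carbon, and that central carbon also bears the fluorine atom. Two arms run out from it. One arm is C9, which carries one hydrogen and is double-bonded to C6, a methylene end. The other arm is C2, which carries the chlorine atom and is double-bonded to C5, again a methylene end.

What has to be made? One bond: C6-C5, a new bond between the two methylene ends of the chain. What has to be broken? No link of the chain is lost outright: each one is still there on the right-hand side. Three bonds change their order: C6-C9 drops to a single bond, C2-C5 drops to a single bond, and the bond between C2 and the fluorine-bearing carbon rises to a double bond.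

What sits at the reacting atoms? C5 and C6 bear hydrogens and nothing else. The two halogens stand on inner carbons of the chain, on neighbouring atoms, away from the new bond.

And the product? It holds a ring of five carbons, closed by C6-C5. C5 and C6 are now ring methylene groups, C2 keeps its chlorine and has a double bond to the fluorine-bearing carbon, and the formal positive charge stands on C9, which keeps its one hydrogen.

Barriers from the reactant at its lowest located minimum, in electronic energy, in the gas phase, on geometries optimised at B3LYP-D3(BJ)/def2-SVP. Between B3LYP-D3(BJ)/def2-SVP and B3LYP-D3(BJ)/def2-TZVP this step's barrier moves by -1.7 kcal/mol: from 15.3 kcal/mol to 13.6 kcal/mol. Of its class 188 steps are computed alike: for them that move has a median of 0.0 kcal/mol, and eight of ten lie between -0.8 kcal/mol and +0.4 kcal/mol: this step lies under the lower end of that span. Between B3LYP-D3(BJ)/def2-SVP and B3LYP-D3(BJ)/def2-TZVP the class's median move is small, 0.0 kcal/mol: on a next step of this class computed alike it is the allowance that counts: 0.8 kcal/mol around the barrier at B3LYP-D3(BJ)/def2-SVP with the median added, as in eight of ten or more of these steps. For this step the sum did not come within the allowance: 15.3 kcal/mol, 1.7 kcal/mol from its barrier at B3LYP-D3(BJ)/def2-TZVP; taken as it is, the barrier at B3LYP-D3(BJ)/def2-SVP misses that at B3LYP-D3(BJ)/def2-TZVP by 1.7 kcal/mol; this step is one of the 188 steps counted.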